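`C[C@:3]1(C2CCC2)[CH2:4][C:8](=O)[O:6]1`

Two bonds have to break here, C3-O6 and C4-C8, and no bond has to be made between atoms that were apart in the reactant. Two bonds that stay change their order: C3-C4 rises to a double bond, and O6-C8 rises to a double bond.

The reactant is `C[C@:3]1(C2CCC2)[CH2:4][C:8](=O)[O:6]1`. It holds a four-membered ring with a carbonyl group in it. Going round that ring one meets C3, C4, C8 and O6. C3 carries a methyl group and a cyclobutyl ring, C4 is a methylene, and C8 carries the carbonyl oxygen. Cutting C3-O6 and C4-C8 splits the ring across, and two molecules come away: the alkene `[CH2:4]=[C:3](C)C1CCC1`, which keeps C3 and C4 with the methyl group and the cyclobutyl ring, and carbon dioxide `O=[C:8]=[O:6]`, which takes C8, O6 and the carbonyl oxygen.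

A drawing stops there. It names the bonds and leaves everything about the path open. A sceptic wants several things settled before trusting any account of this reaction. Is there an intermediate between the ring and the two products, or one saddle point? Where on the path does the transition state lie? How high is it? Do C3-O6 and C4-C8 change together, or one after the other?

In all that comes, energies are given in electronic energy at B3LYP-D3(BJ)/def2-SVP in the gas phase, unless something else is named, and a barrier is counted from the minimum at the reactant end of the path, and the bond orders are of Wiberg's kind, in the IAO basis and the charges are IAO charges.

The place to begin looking is the pair of ring bonds that must go: how long is each, and how much bond order does it carry? 3% into the stretch of the path in which the bonds change, the electronic energy at B3LYP-D3(BJ)/def2-SVP in the gas phase stands at 7.4 kcal/mol above the minimum at the reactant end of the path; C4-C8 is 1.52 Å long (bond order 0.94), C3-O6 is 1.69 Å long (0.76).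

Next, the shape of the whole path has to be settled. The path has a single stage. That leaves the top of it to locate. The transition state comes at 54% of the stretch of the path in which the bonds change, and judged by how far the bond changes have come, the transition state is central.

What does the top cost? The calculation finds a barrier of 31.7 kcal/mol in electronic energy above the minimum at the reactant end of the path at B3LYP-D3(BJ)/def2-SVP in the gas phase. Set beside it stands a barrier of 36.5 kcal/mol in electronic energy above the minimum at the reactant end of the path at ωB97M-V/def2-TZVP//B3LYP-D3(BJ)/def2-SVP in the gas phase.

Now comes the descent toward the products, and again the two ring bonds are what to look at. 75% into the stretch of the path in which the bonds change, the electronic energy at B3LYP-D3(BJ)/def2-SVP in the gas phase stands at 23.0 kcal/mol above the minimum at the reactant end of the path; C4-C8 is 1.98 Å long (bond order 0.28), C3-O6 is 2.37 Å long (0.03).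

A sceptic also asks for a measure over the whole stretch: at what place is each bond midway through its change? C3-O6 is half changed at 36% of the stretch of the path in which the bonds change, and C4-C8 is half changed at 62% of that stretch. And the sequence of the two? Along the path C4-C8 lags behind C3-O6.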